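`Clc1cccc(/[CH:1]=[CH:4]\[CH2:7][SiH3:8])c1`

As drawn, the silicon atom Si8 carries three hydrogens and stands on the methylene carbon C7, and an aryl group stands on C1, at the other end of a chain of three carbons. The reactant is `[SiH3]C/C=C\c1cccc(Cl)c1`, and its reacting atoms are labelled in `Clc1cccc(/[CH:1]=[CH:4]\[CH2:7][SiH3:8])c1`. C7 is bonded to Si8, to two hydrogens and to C4. C4 bears one hydrogen and is joined to C1 by the double bond of the chain. That double bond is drawn Z, with C7 and the aryl group on the same side of it. C1 bears one hydrogen and the aryl group. The aryl group is a benzene ring of six carbons with a chlorine atom meta to its point of attachment, and none of its atoms carries a label.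

In the reaction `Clc1cccc(/[CH:1]=[CH:4]\[CH2:7][SiH3:8])c1>>Clc1cccc([C@@H:1]([SiH3:8])[CH:4]=[CH2:7])c1`, the silyl group passes from one end of the chain to the other: the Si8-C1 bond forms and the Si8-C7 bond breaks, while C7-C4 rises to a double bond and C4-C1 drops to a single bond.

The product is `[CH2:7]=[CH:4][C@H:1]([SiH3:8])c1cccc(Cl)c1`, an isomer of the reactant. Its chain now ends in a vinyl group, in which C4 bears one hydrogen and C7 is a methylene end with two hydrogens. C1 has become a saturated carbon with four different substituents: a hydrogen, the silyl group, the aryl group and the vinyl group. It is drawn with one defined configuration. The aryl group remains on C1, with its chlorine atom in the same ring position, and Si8 keeps its three hydrogens. Each of C1, C4 and C7 has the same number of hydrogens in both structures.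

A card of this reaction's class is counted over 33 reactions that we have computed ourselves, each with a path that joins its two ends; each is, as drawn, a 1,3-silyl shift of an allylsilane; all of them start from an (E)- or (Z)-3-substituted allylsilane with three hydrogens on silicon, an (E)-3-substituted allyldimethylsilane, or an (E)-crotylsilane with two hydrogens and an aryl or tert-butyl group on silicon; the same holds of this reaction, which is not one of them. Energies are electronic energies at ωB97M-V/def2-TZVP//B3LYP-D3(BJ)/def2-SVP in the gas phase; a barrier counts from the minimum at the reactant end of the path. From 45.4 kcal/mol to 49.9 kcal/mol run the middle eight tenths of the card's barriers; their median, 47.1 kcal/mol, is what the card estimates for this reaction. With each member left out in turn, the median of the others misses its barrier by 1.8 kcal/mol on the mean and comes within two kcal/mol for 76% of them. Calculated, this reaction's barrier is 47.6 kcal/mol. That lies inside the span of the card's middle eight tenths. The estimate missed by 0.5 kcal/mol, too low; that is smaller than the card's mean error of 1.8 kcal/mol. At the saddle point, Si8-C1 measures 2.29 Å to 2.40 Å in eight of ten of the card's reactions; the estimate, their median, is 2.36 Å, the calculated length 2.40 Å, 0.04 Å apart; Si8-C7 measures 2.33 Å to 2.49 Å in eight of ten of the card's reactions; the estimate, their median, is 2.37 Å, the calculated length 2.42 Å, 0.05 Å apart. As judged by how far its bonds have changed, the saddle point is central.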